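Look at the two molecules before you think about any energy. In `C/[N+:5]([O-:1])=[CH:9]/C1CC1` the oxide oxygen O1 sits on the positively charged N5, which also carries a methyl group, and N5 is double-bonded to C9, a carbon bearing one hydrogen and a cyclopropyl ring. In `NC(=O)[CH:7]=[CH2:8]` the primary amide group hangs on C7, while C8 is a bare methylene end. What has to happen? C9-C7 forms and O1-C8 forms, and the ring in `C[N:5]1[O:1][CH2:8][C@H:7](C(N)=O)[C@@H:9]1C1CC1` closes. C9-N5 drops to a single bond, and C7-C8 drops to a single bond as well. The saddle point located for this step is the exo one, with the amide carbonyl group s-trans to the C7-C8 double bond.

Now, how high is the barrier? You cannot answer until you say which barrier you mean. Here is the convention: barriers are counted from the separated molecules; unless something else is named they are given in electronic energy, in the gas phase, at ωB97M-V/def2-TZVP//B3LYP-D3(BJ)/def2-SVP. Counted that way, the calculation finds a 10.8 kcal/mol barrier in electronic energy above the separated molecules at ωB97M-V/def2-TZVP//B3LYP-D3(BJ)/def2-SVP in the gas phase.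

What does zero-point energy do to it? The answer is a 12.5 kcal/mol barrier in electronic energy with zero-point energy above the separated molecules at ωB97M-V/def2-TZVP//B3LYP-D3(BJ)/def2-SVP in the gas phase. And the enthalpy? There you get an 11.6 kcal/mol barrier in enthalpy above the separated molecules at ωB97M-V/def2-TZVP//B3LYP-D3(BJ)/def2-SVP in the gas phase. As for the thermal step itself, going from electronic energy to enthalpy at B3LYP-D3(BJ)/def2-SVP in the gas phase moves the barrier, counted from the separated molecules, by 0.8 kcal/mol, which counts as about the same.

Then comes the free energy, and you need to watch this one. Going from electronic energy to free energy (harmonic, 1 atm) at B3LYP-D3(BJ)/def2-SVP in the gas phase raises the barrier, counted from the separated molecules, by 15.7 kcal/mol. The same saddle point now carries a 26.5 kcal/mol barrier in free energy (harmonic, 1 atm) above the separated molecules at ωB97M-V/def2-TZVP//B3LYP-D3(BJ)/def2-SVP in the gas phase.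

Which standard state was that? Read the label each time. With the other standard state the computed value is a 24.6 kcal/mol barrier in free energy (harmonic, 1 M) above the separated molecules at ωB97M-V/def2-TZVP//B3LYP-D3(BJ)/def2-SVP in the gas phase.

One choice remains, the handling of soft vibrations. In the treatment after Grimme, each vibration's entropy is placed between that of a harmonic oscillator and that of a free rotor, closer to the rotor the softer the vibration is, while zero-point energy and enthalpy stay harmonic. How does our saddle point look then? It stands as a 26.6 kcal/mol barrier in free energy (low modes after Grimme, 1 atm) above the separated molecules at ωB97M-V/def2-TZVP//B3LYP-D3(BJ)/def2-SVP in the gas phase.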